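`C[N:6]1[C:2](=[O:8])[C:3](=[O:9])[CH:5]=[C:7]1c1cccc([N+](=O)[O-])c1`

Two bonds have to be broken, N6-C2 and C2-C3, and no new bond has to be made between separate atoms: `C[N:6]1[C:2](=[O:8])[C:3](=[O:9])[CH:5]=[C:7]1c1cccc([N+](=O)[O-])c1>>C/[N:6]=[C:7](\c1cccc([N+](=O)[O-])c1)[CH:5]=[C:3]=[O:9].[C-:2]#[O+:8]`. As drawn, from left to right, this step is a loss of carbon monoxide from a pyrrole-2,3-dione to an imidoylketene. The reactant, `C[N:6]1[C:2](=[O:8])[C:3](=[O:9])[CH:5]=[C:7]1c1cccc([N+](=O)[O-])c1`, is a five-membered ring of the atoms N6, C2, C3, C5 and C7. N6 is the ring nitrogen and carries a methyl group. C2 and C3 are neighbouring ring carbons, and each is a carbonyl carbon: C2 holds O8 and C3 holds O9. C5 carries one hydrogen and is joined to C7 by a carbon-carbon double bond. C7 is bonded to N6 and carries the aryl group, a phenyl ring with a nitro group in the meta position. C2 is the atom shared by the two breaking bonds. N6-C2 joins a carbonyl carbon to the methyl-bearing nitrogen, and C2-C3 joins the two carbonyl carbons to each other.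

When N6-C2 and C2-C3 break, C2 leaves the ring with O8 attached, and this pair is the carbon monoxide, `[C-:2]#[O+:8]`. C2-O8, a double bond as drawn in the reactant, rises to a triple bond in this product, which is drawn with a formal negative charge on C2 and a formal positive charge on O8. The atoms N6, C7, C5 and C3 stay linked as an open chain, `C/[N:6]=[C:7](/[CH:5]=[C:3]=[O:9])c1cccc([N+](=O)[O-])c1`, and the ring is gone. N6-C7 rises to a double bond, which makes N6 an imine nitrogen that still bears its methyl group, and C7 an imine carbon that still bears the aryl group. C5-C7 drops to a single bond. C3-C5 rises to a double bond, and C3, drawn with a double bond to O9 on both sides of the arrow, becomes the central carbon of a ketene unit. C5 keeps its hydrogen. N6 goes from three bonded neighbours to two, and C3 likewise goes from three to two. The nitro group and the methyl group stay as drawn, and one molecule has become two.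

How far a bond has come means the share that it has made of its change in Wiberg bond order between the path's two ends; energies are electronic, at B3LYP-D3(BJ)/def2-SVP, in the gas phase, counted from the minimum at the reactant end of the path. This step's barrier is 44.7 kcal/mol and its reaction energy +37.1 kcal/mol. The saddle point in numbers: N6-C2 2.09 Å (bond order 0.32) and C2-C3 2.28 Å (bond order 0.24). The 49 steps of its class, computed alike, have a median of 75% for how far the two breaking bonds have come at the saddle point, and eight of ten lie between 71% and 78%; here it is 73% on the mean: this step lies inside that span. Of these steps the half with a reaction energy of +39.7 kcal/mol or under has its saddle points at a median of 73%, the other half at 75%: in this class the bonds have come less far at the saddle points of the less uphill steps; this step is of the less uphill half. Three classes, computed alike and ordered by their median reaction energies, each with that median and, behind it, the median of how far the bonds have come at its saddle points: a 1,3-dipolar cycloaddition of a nitrone to an alkyne, 223 steps: -43.3 kcal/mol, 31%; a hetero-Diels-Alder reaction of a heterodiene with an alkene, 165 steps: -29.0 kcal/mol, 35%; this step's class, 49 steps: +39.7 kcal/mol, 75%. In this step's class the bonds have come within 4 points of the class's median in eight of ten or more of the steps: so much to allow for on a next step of the class; less far the less uphill that next step is. On the same geometries the more reliable ωB97M-V/def2-TZVP gives this step a reaction energy of +28.0 kcal/mol. At ωB97M-V/def2-TZVP the median reaction energy for this step's class would be about +31 kcal/mol in place of +39.7 kcal/mol.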